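`C[n:6]1[n:7][n:2][c:9](-c2ccc(-c3ccccc3)cc2)[n:1]1`

Start with two bonds, C9-N2 and N6-N7, in this drawing: `C[n:6]1[n:7][n:2][c:9](-c2ccc(-c3ccccc3)cc2)[n:1]1>>C[N-:6][N+:1]#[C:9]c1ccc(-c2ccccc2)cc1.[N:7]#[N:2]`. The step drawn here, read from left to right, is a loss of dinitrogen from a 2-substituted tetrazole to a nitrile imine. C9-N2 and N6-N7 are the two bonds that break, and the drawing makes no new bond between atoms that were apart on the left. The left side is one molecule, a five-membered ring of four nitrogens and one carbon, which reads N6, N7, N2, C9, N1 going round. It carries no formal charge. The right side is two molecules. One is dinitrogen, built from N7 and N2, the ring neighbours that stood between the two broken bonds. N7-N2 rises to a triple bond. N7 and N2 carry no substituent on either side. The other product is an open chain that runs N6, N1, C9. C9-N1 rises to a triple bond. N1 carries a formal positive charge and N6 a formal negative one, and this molecule is neutral overall. N6, now cut from N7, holds a methyl group. C9, now cut from N2, holds a biphenyl group, attached to the ring nearest to it. The second ring of that group stands para to C9 on the first. In this class one molecule becomes two; a reaction energy here is the product side's energy less the reactant side's, taken between the separate, relaxed molecules of the two sides; energies, geometries and harmonic frequencies alike come from B3LYP-D3(BJ)/def2-SVP, gas phase; each species counts as an ideal gas at 1 atm, 298.15 K. This step's reaction energy is 28.1 kcal/mol in electronic energy and 11.0 kcal/mol in free energy: a correction of -17.1 kcal/mol. By itself the entropy term is -13.6 kcal/mol: each of the two products has translation and rotation of its own, where the one reactant had a single share; the remaining -3.5 kcal/mol of the correction comes from zero-point energy and thermal enthalpy. Whatever the class, over 8,144 computed steps in which one molecule becomes two, the largest with 24 non-hydrogen atoms, the correction has a median of -15.1 kcal/mol, and four in five lie between -17.1 kcal/mol and -13.3 kcal/mol; without a class to go by, the estimate is the electronic reaction energy less 15.1 kcal/mol, give or take 2.0 kcal/mol. That margin comes from the steps counted, most of which lose a small molecule, and does not hold for every class: many steps that split a molecule take off about 18 kcal/mol. In this one class 274 steps are counted: median correction -16.5 kcal/mol, four fifths of them between -17.2 kcal/mol and -15.7 kcal/mol; this step lies inside that range. Knowing the class sharpens the estimate: take 16.5 kcal/mol off the electronic reaction energy of a further step to reach the one in free energy, margin 0.8 kcal/mol, that range's farthest reach from its median; the margins told here describe the correction's spread, not the reaction energy's accuracy. The coarser rule, worked on this step, gives 13.0 kcal/mol where the calculation has 11.0 kcal/mol: 2.0 kcal/mol apart, inside the coarser rule's margin of 2.0 kcal/mol. By the class's median, 28.1 kcal/mol less 16.5 kcal/mol, the estimate for this step is 11.6 kcal/mol: a gap of 0.6 kcal/mol to the computed 11.0 kcal/mol, inside the class's margin of 0.8 kcal/mol; on this step the class's rule is the closer of the two.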